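How high is the barrier for this step? Before you answer that, turn to the drawing. `[CuH:1]<-1(<-[CH2:4]=[CH:2]1CN[S@@+](=NC(=O)Nc1ccc(cc1)Cl)([O-])c1ccc(C)cc1)<-[C]1N(c2c(C)cccc2C)C=CN1c1c(C)cccc1C>>[Cu:1]([CH2:4][CH2:2]CN[S@+](=NC(Nc1ccc(Cl)cc1)=O)(c1ccc(C)cc1)[O-])<-[C]1N(c2c(C)cccc2C)C=CN1c1c(C)cccc1C`. The step is the shift of a hydride from copper to the inner carbon of a bound alkene. What sits on the metal? The ligands on Cu1 at the start include a dixylyl imidazolylidene carbene. The carbene carbon stands between two ring nitrogens, and each nitrogen carries an aryl ring with a methyl group on either side of the link. Cu1 also holds H1 and, side-on, the alkene C2-C4. In that alkene, C4 is the terminal carbon with two hydrogens, and C2 carries one hydrogen and a chain. The chain ends in a sulfur centre carrying a methylphenyl group and a urea with a chlorophenyl group.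

Which atoms move? As the drawing has it, C2-H1 forms, and Cu1-H1 and Cu1-C2 break. In the end form, C4 is the carbon of that alkene bonded to Cu1, and C2-C4 is a single bond. What lies behind the figures? The energies and structures were computed with the neural network potential OrbMol v2; the potential was trained to reproduce ωB97M-V/def2-TZVPD, and geometries and energies carry a correction from a small network, which learned at that level from related steps but from none that leave copper on the end carbon. Which way does the alkene add? The drawing set the direction of addition, the calculation did not choose it, and the direction with Cu1 on C2 is not covered here. Does the hydride go to the alkene ahead of everything else? Whether the hydride would take another group of the molecule first was not examined. Where does the story begin? This is one step of the cycle, from a complex treated as already formed. Which spin state applies? All three points were calculated as singlets.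

Now take the three points in turn. What does the hydrogen do? At the start Cu1-H1 is 1.57 Å, at the saddle point 1.64 Å, and C2-H1 is 1.56 Å at the saddle point. What happens to the carbon on the metal? At the start Cu1-C2 is 2.04 Å, at the saddle point 2.05 Å. And the alkene? At the start C2-C4 is 1.38 Å, at the saddle point 1.45 Å. What about the end? No bond lengths are quoted for the end, as too few were checked.

Now back to your opening question. Barriers count from the starting form, as gas-phase electronic energy. On the way over, you pass a saddle point 15.8 kcal/mol above the start. One starting conformer underlies the barrier. Where does the step land? The second minimum sits 20.7 kcal/mol below the first. Keep one caution beside these figures: the electronic energies include no zero-point energy, while a hydrogen moves in this step.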